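`C1CCNC[C@]12C[CH2:7][N:6]([C:3]([c:2]1[n:4]c3c(n1-c1ccc(c(c1)Cl)Cl)nccc3)=[O:5])[CH2:1]2`
`c1nc2[nH]ccc2c(N2CC[C:12]([C:10](=[O:14])[N:8]3[CH2:13]c4ccccc4C[CH2:11]3)([NH2:9])CC2)n1`

Watch the carbonyl carbon and the ring nitrogen bonded to it: that link is the part that moves, C3-N6 in `C1CCNC[C@]12C[CH2:7][N:6]([C:3]([c:2]1[n:4]c3c(n1-c1ccc(c(c1)Cl)Cl)nccc3)=[O:5])[CH2:1]2`, molecule A, and C10-N8 in `c1nc2[nH]ccc2c(N2CC[C:12]([C:10](=[O:14])[N:8]3[CH2:13]c4ccccc4C[CH2:11]3)([NH2:9])CC2)n1`, molecule B. The step, each time, is a rotation about the carbon-nitrogen bond in a tertiary amide. The drawings look alike at this spot. Each nitrogen carries the carbonyl and sits inside a ring, and its ring neighbours are methylene groups, C1 and C7 on N6, C11 and C13 on N8.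

The differences start at the neighbours. In molecule A, N6 belongs to a pyrrolidine ring that shares a spiro carbon with a piperidine; C1 is bonded to that spiro carbon, while C7 reaches it through a further methylene. C3 is bonded to C2, an aromatic carbon of an imidazole fused to a pyridine, and C2 sits between N4 and a ring nitrogen carrying a dichlorophenyl group. In molecule B, N8 belongs to a tetrahydroisoquinoline: C13 is the benzylic methylene bonded to the benzene ring, and C11 is linked to that ring through another methylene. C10 is bonded to C12, a saturated piperidine carbon that also carries the amino nitrogen N9, and the piperidine nitrogen bears a pyrrolopyrimidine.

Coordinates and energies were taken from a neural network potential, OrbMol v2. To read a path from a drawing, track which methylene sits on the oxygen side, then the angle sum at the nitrogen, then the bond along the axis.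

Take molecule A along its path. The side of O5 of molecule A is held by C1 in the form it leaves and by C7 in the form it reaches. At the transition state both groups on N6 of molecule A lean toward O5, one on each face of the carbonyl plane. In the form it leaves the torsion angle O5-C3-N6-C7 of molecule A is about 175°, at the transition state 60°, in the form it reaches about 0°, and in the form it leaves the torsion O5-C3-N6-C1 of molecule A is about 0°, at the saddle point -57°, in the form it reaches about -175°. C3-N6 of molecule A is 1.34 Å in the form it leaves, 1.42 Å in the transition state and 1.34 Å in the form it reaches. The total of the bond angles around N6 of molecule A moves from 360° through about 330° at the transition state to 360°. At the transition state C3-O5 of molecule A comes to 1.21 Å; it is 1.22 Å in the form it leaves and 1.22 Å in the form it reaches. C3-C2 of molecule A reads 1.49 Å in the transition structure, against 1.50 Å in the form it leaves and 1.50 Å in the form it reaches. A turn about C3-C2 of molecule A comes with the motion, and the tilt about C3-C2, counted from flat, of molecule A is about 50° in the form it leaves, about 25° at the saddle point and about 45° in the form it reaches. The potential mimics ωB97M-V in def2-TZVPD.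

Molecule B runs through the same kinds of coordinates on its own atoms, with N8 as the nitrogen to follow and C10 as the carbonyl carbon. In the form it leaves C11 of molecule B stands on the side of O14, and in the form it reaches C13 does. At the transition state C11 and C13 of molecule B straddle the carbonyl plane and lean toward O14. At the saddle point the dihedral angle O14-C10-N8-C11 of molecule B comes to 62°; it is about 5° in the form it leaves and about 170° in the form it reaches, and the torsion angle O14-C10-N8-C13 of molecule B moves from about 165° through -61° at the transition state to about -20°. C10-N8 of molecule B moves from 1.37 Å through 1.44 Å in the transition structure to 1.37 Å. The total of the bond angles around N8 of molecule B goes from 357° in the form it leaves to about 335° at the saddle and to 359° in the form it reaches. C10-C12 of molecule B moves from 1.55 Å through 1.53 Å at the transition state to 1.56 Å. A turn about C12-C10 of molecule B comes with the motion, and at the saddle point the torsion angle N9-C12-C10-O14 of molecule B comes to 1°; it is about 10° in the form it leaves and about -35° in the form it reaches.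

Gas-phase electronic energy is meant, counted from the starting form. The energy profiles give a climb of 20.3 kcal/mol to the saddle point for molecule A and a saddle point 14.7 kcal/mol above the start for molecule B. Each barrier comes from one starting conformer only. End minus start of molecule A is 0.9 kcal/mol, too little to call one the lower. The second minimum of molecule B sits 7.8 kcal/mol above the first, and that leaves a return barrier of molecule B of 6.9 kcal/mol. Each molecule has one located saddle point here, and others may exist. Which molecule climbs further? Molecule A has the higher barrier, 5.6 kcal/mol above that of molecule B. Set the drawings side by side again: a pyrrolidine nitrogen with an aromatic carbon on the carbonyl in molecule A, a tetrahydroisoquinoline nitrogen with an amino-bearing ring carbon on the carbonyl in molecule B. These are different molecules, so a gap in barrier need not come from the axis alone.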